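`CO[Si](OC)(OC)[C@@H:8]([O:2][CH:3]=[CH2:9])[CH:1]=[CH2:6]`

Start with what sits on the reacting atoms. C8 carries the trimethoxysilyl group, the ether oxygen O2 and the alkene carbon C1, and C1 is double-bonded to the methylene end C6. On the other side of O2 stands C3, double-bonded to the methylene end C9. Apart from hydrogens, C1, C6, C3 and C9 carry nothing else.

The step as drawn: `CO[Si](OC)(OC)[C@@H:8]([O:2][CH:3]=[CH2:9])[CH:1]=[CH2:6]>>CO[Si](OC)(OC)/[CH:8]=[CH:1]/[CH2:6][CH2:9][CH:3]=[O:2]`.

The step drawn here, read from left to right, is a Claisen-type [3,3]-sigmatropic rearrangement of an allyl vinyl or allyl aryl ether, sulfide or amine.

Reading the two sides against each other: C9-C6 forms and O2-C8 breaks. C3-O2 rises to a double bond, and so does C8-C1. C9-C3 drops to a single bond, and so does C1-C6. Silicon stays on C8, now an alkene carbon. In the calculation C9, C6, C1, C8, O2 and C3 form a ring of six atoms at the transition state, and that ring is a boat, lying roughly as in the boat form of cyclohexane.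

The forecaster reasoned that the barrier should depend mainly on stretching the carbon-oxygen bond and on the geometry of the six atoms. It thought that a boat would force the two alkene fragments to lie over one another. The forecaster concluded that the boat barrier should lie above what a chair would cost. It expected silicon to loosen the adjacent carbon-oxygen bond somewhat and to lower the barrier slightly. For the overall energy, the forecaster judged that the step should run distinctly downhill. It expected the carbonyl pi bond and the new carbon-carbon sigma bond to outweigh the carbon-oxygen single bond and the carbon-carbon pi bond. It also expected the silyl group to be happy on an alkene carbon in the product.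

Now for energies. Unless the sentence names something else, read every energy as electronic energy at ωB97M-V/def2-TZVP on geometries from B3LYP-D3(BJ)/def2-SVP in the gas phase and every barrier as measured from the reactant at its lowest located minimum.

The saddle point on this path comes out with a 33.9 kcal/mol barrier at ωB97M-V/def2-TZVP//B3LYP-D3(BJ)/def2-SVP in the gas phase, in electronic energy, above the reactant at its lowest located minimum. The blind forecast of 32.0 kcal/mol for the barrier in electronic energy above the reactant at its lowest located minimum at ωB97M-V/def2-TZVP//B3LYP-D3(BJ)/def2-SVP in the gas phase lies 1.9 kcal/mol under the calculated value and counts as a hit.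

The count can also begin on the path itself, and that start gives a 32.8 kcal/mol barrier at ωB97M-V/def2-TZVP//B3LYP-D3(BJ)/def2-SVP in the gas phase, in electronic energy, above the minimum at the reactant end of the path.

Next, the level of theory. Keeping the structures of the saddle point and of the minima on both sides as B3LYP-D3(BJ)/def2-SVP gave them, the barrier in electronic energy above the reactant at its lowest located minimum in the gas phase is 26.5 kcal/mol at B3LYP-D3(BJ)/def2-SVP, 25.6 kcal/mol at B3LYP-D3(BJ)/6-31G(d), 25.9 kcal/mol at B3LYP-D3(BJ)/def2-TZVP, 34.7 kcal/mol at ωB97X-D/def2-SVP and 33.9 kcal/mol at ωB97M-V/def2-TZVP.

Step by step, going from B3LYP-D3(BJ)/def2-SVP to B3LYP-D3(BJ)/6-31G(d)//B3LYP-D3(BJ)/def2-SVP, in electronic energy in the gas phase, moves the barrier, counted from the reactant at its lowest located minimum, by 0.9 kcal/mol: the two values count as about the same. Likewise, going from B3LYP-D3(BJ)/def2-SVP to B3LYP-D3(BJ)/def2-TZVP//B3LYP-D3(BJ)/def2-SVP, in electronic energy in the gas phase, moves the barrier, counted from the reactant at its lowest located minimum, by 0.6 kcal/mol: the two values count as about the same. Then the other functional: going from B3LYP-D3(BJ)/def2-SVP to ωB97X-D/def2-SVP//B3LYP-D3(BJ)/def2-SVP, in electronic energy in the gas phase, raises the barrier, counted from the reactant at its lowest located minimum, by 8.2 kcal/mol.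

Continuum solvent comes last. The barrier, counted from the reactant at its lowest located minimum, moves by 0.7 kcal/mol on the way from the gas phase into a conductor-like polarizable continuum model of acetonitrile, at B3LYP-D3(BJ)/def2-SVP, in electronic energy: the two values count as about the same; the barrier, counted from the reactant at its lowest located minimum, moves by 0.4 kcal/mol on the way from the gas phase into the SMD (solvation model based on density) continuum model of acetonitrile, at B3LYP-D3(BJ)/def2-SVP, in electronic energy: the two values count as about the same. Now the second solvent: the barrier, counted from the reactant at its lowest located minimum, moves by 0.3 kcal/mol on the way from the gas phase into a conductor-like polarizable continuum model of toluene, at B3LYP-D3(BJ)/def2-SVP, in electronic energy: the two values count as about the same; the barrier, counted from the reactant at its lowest located minimum, moves by 0.3 kcal/mol on the way from the gas phase into the SMD (solvation model based on density) continuum model of toluene, at B3LYP-D3(BJ)/def2-SVP, in electronic energy: the two values count as about the same.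

That leaves where the step leads.

The path shows a reaction energy of -20.3 kcal/mol at B3LYP-D3(BJ)/def2-SVP in the gas phase, in electronic energy, between the minima at the two ends of the path. The step has a reaction energy of -21.0 kcal/mol at ωB97M-V/def2-TZVP//B3LYP-D3(BJ)/def2-SVP in the gas phase, in electronic energy, between the minima at the two ends of the path. The calculation finds a reaction energy of -21.3 kcal/mol at ωB97M-V/def2-TZVP//B3LYP-D3(BJ)/def2-SVP in the gas phase, in electronic energy, between the reactant and the product, each at its lowest located minimum. The blind forecast of -18.0 kcal/mol for the reaction energy in electronic energy between the reactant and the product, each at its lowest located minimum at ωB97M-V/def2-TZVP//B3LYP-D3(BJ)/def2-SVP in the gas phase lies 3.3 kcal/mol over the calculated value.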